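`F[C:8]F.C[C:9](C)=[CH:1]C=O>>C[C:9]1(C)[C:8](F)(F)[C@H:1]1C=O`

`F[C:8]F.C[C:9](C)=[CH:1]Cl>>C[C:9]1(C)[C:8](F)(F)[C@@H:1]1Cl`

The two reactions shown share their class: either one, taken from left to right as drawn, is an addition of a singlet carbene to an alkene (cyclopropanation).

The one change between the two structures is the group on C1: a formyl group in the formyl member, a chlorine atom in the chloro member. On the left-hand side of each reaction stand two separate molecules: difluorocarbene, with its carbene carbon C8, and an alkene with the double bond C9-C1, where C9 carries two methyl groups. The right-hand side of each holds one molecule, a three-membered ring of C8, C9 and C1. Two bonds are new in both members, C8-C9 and C8-C1; C9-C1 drops to a single bond, and no bond is gone. On both sides the changed group stands directly on C1, an atom whose bonds change.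

Structures are not part of the comparison: reactants and products are those optimised at B3LYP-D3(BJ)/def2-SVP for both levels; two reaction energies within 1.0 kcal/mol of each other are too close to call; otherwise the more negative one is named as the lower; the four reaction energies are electronic energies, computed for the gas phase; a reaction energy is, for both members, the difference between the separate, relaxed molecules of the two sides, left-hand side subtracted from right-hand side.

Taken at M06-2X/def2-TZVP, the reaction energy is -50.4 kcal/mol in the formyl member's case and -48.7 kcal/mol in the chloro member's: a difference of 1.7 kcal/mol, and the formyl member lies lower.

The formyl member has a reaction energy of -46.8 kcal/mol at ωB97M-V/def2-TZVP, the chloro member one of -45.8 kcal/mol: too close to call, the difference being 1.0 kcal/mol.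

Run the chloro member's reaction forwards and the formyl member's backwards, on paper: the energy of that exchange is the chloro member's reaction energy less the formyl member's.

From M06-2X/def2-TZVP to ωB97M-V/def2-TZVP, +3.6 kcal/mol is the shift of the formyl member's reaction energy and +2.9 kcal/mol that of the chloro member's; with its sign, the difference is +1.7 kcal/mol before and +1.0 kcal/mol after the change, 0.7 kcal/mol apart.

Within the class (106 counted pairs from 78 reactions), 0.2 kcal/mol is the median size of a difference's change, 2.7 kcal/mol that of a reaction energy's shift; in eight pairs out of ten the change is 0.5 kcal/mol or less; a lower member can be named at M06-2X/def2-TZVP in 64 pairs: at ωB97M-V/def2-TZVP the same member is lower in 57, the other in none, and the call is too close in 7; this pair was itself counted.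

If a further pair from the class is to be judged, the difference at M06-2X/def2-TZVP is kept as the estimate at ωB97M-V/def2-TZVP, with 0.5 kcal/mol either way covering eight cases out of ten; the lower member stays the lower in 57 of 64 pairs that can be ranked; single reaction energies are shifted at least twice as much, 2.7 kcal/mol against 0.2 kcal/mol in the median; agreement between the two settings is counted; the accuracy of either level is a separate matter.

The rule, applied to this pair, misses by 0.7 kcal/mol, outside the 0.5 kcal/mol allowed; at M06-2X/def2-TZVP the lower reaction energy belongs to the formyl member; at ωB97M-V/def2-TZVP the call is too close.

How often such an estimate holds was counted on some computed cases of the class; for further cases it may hold less often.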